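Take the reactant end of the path, where every bond still stands as drawn: `C1CO[B:6]([CH2:7][C:5]#[CH:4])O1.CC(C)([N+](=O)[O-])[CH:1]=[O:2]>>CC(C)([N+](=O)[O-])[C@H:1]([CH:4]=[C:5]=[CH2:7])[O:2][B:6]1OCCO1`. On the left sits the boron compound, `[CH:4]#[C:5][CH2:7][B:6]1OCCO1`. B6 is held in a five-membered ring by two oxygens, and its third bond runs to C7, a methylene carbon. C7 is joined to C5, and C5 is triply bonded to C4, the end carbon of the chain, which carries one hydrogen. The other molecule, `CC(C)([CH:1]=[O:2])[N+](=O)[O-]`, is an aldehyde: C1 carries one hydrogen and a double bond to O2, and its neighbour is a carbon with two methyl groups and a nitro group.

The step drawn here, read from left to right, is a propargylboration of an aldehyde, in which the far end of the triple bond takes the carbonyl carbon over a ring of six.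

Read across the arrow, C4-C1 forms and B6-O2 forms, so the aldehyde carbon takes on a new carbon neighbour and the aldehyde oxygen takes on boron. C7-B6 breaks, which leaves the boron ring on oxygen and off carbon. The ring's two oxygens and two carbons stay as drawn. O2-C1 drops to a single bond. C5-C7 rises to a double bond, and C4-C5 drops to a double bond, so C4, C5 and C7 end up as a chain of two double bonds sharing C5. The ring of six runs through C1, O2, B6, C7, C5 and C4.

What follows is electronic energy at B3LYP-D3(BJ)/def2-SVP in the gas phase, with each barrier counted from the complex of the two partners, wherever nothing else is named. The bond orders are of Wiberg's kind, in the IAO basis. The bonds to watch on the path are C4-C1, B6-O2 and C7-B6. The point at 2% of the stretch of the path in which the bonds change has an electronic energy at B3LYP-D3(BJ)/def2-SVP in the gas phase of 3.5 kcal/mol above the complex of the two partners, with 2.99 Å for C4-C1 (bond order 0.03), 2.16 Å for B6-O2 (0.17), 1.59 Å for C7-B6 (0.91).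

How high is the barrier? The calculation finds an 11.3 kcal/mol barrier in electronic energy above the complex of the two partners at B3LYP-D3(BJ)/def2-SVP in the gas phase. Beside that stands a 13.2 kcal/mol barrier in electronic energy above the complex of the two partners at ωB97M-V/def2-TZVP//B3LYP-D3(BJ)/def2-SVP in the gas phase.

Where along the path does the transition state lie? The transition state lies at 56% of the stretch of the path in which the bonds change, and judged by how far the bond changes have come, the transition state is early. The path has a single stage.

Which new bond has come further there, C4-C1 or B6-O2? B6-O2 is further along than C4-C1 at the transition state. And do B6-O2 and C7-B6 change together or one after the other? Along the path C7-B6 lags behind B6-O2. B6-O2 reaches half of its change at 44% of the stretch of the path in which the bonds change, and C7-B6 reaches half of its change at 69% of that stretch.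

Now return to C4-C1, B6-O2 and C7-B6 on the product side of the transition state. The point at 74% of the stretch of the path in which the bonds change has an electronic energy at B3LYP-D3(BJ)/def2-SVP in the gas phase of 1.8 kcal/mol above the complex of the two partners, with 1.82 Å for C4-C1 (bond order 0.71), 1.44 Å for B6-O2 (0.89), 1.93 Å for C7-B6 (0.38). At 74% of that stretch the path is not yet at its end: the energy there lies 38.3 kcal/mol above the minimum at the product end of the path. Computed, the step has a reaction energy of -36.5 kcal/mol in electronic energy between the minima at the two ends of the path at B3LYP-D3(BJ)/def2-SVP in the gas phase.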